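Look at the drawn reactant with me, `[H]/[N:2]=[C:4](\C)C(N)C[CH:1]=O`. What sits on the reacting atoms? C4 is the imine carbon: it carries a methyl group, it is doubly bonded to N2, and its other neighbour is the carbon that bears the amino group. N2 carries one hydrogen. A methylene group then leads on to C1, the aldehyde carbon, which holds its oxygen and the hydrogen H1.

Now look at the product, `C[CH:4]1C(N)C[C:1](=O)[NH:2]1`. What has changed? N2-C1 forms, and that closes a ring of five atoms in the drawn molecule, with the carbonyl oxygen still on C1. C1-H1 breaks, and C4-H1 forms. C4-N2 drops to a single bond. You can read the whole event in one line: `[H]/[N:2]=[C:4](\C)C(N)C[CH:1]=O>>C[CH:4]1C(N)C[C:1](=O)[NH:2]1`.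

Which atoms take part at the saddle point? C1, H1, C4 and N2, and there the reacting atoms form a ring of four atoms. The saddle point and the minima on both sides of it were optimised at B3LYP-D3(BJ)/def2-SVP; each of the other levels is a single point on those geometries.

That leaves you with questions the drawing cannot settle. How high is the barrier of this step? What does each level give for it, and what for the reaction energy? By how much does each of the other levels differ from the geometry's own?

A convention comes before any number: energies are given in electronic energy at B3LYP-D3(BJ)/def2-SVP in the gas phase, unless something else is named, and a barrier is counted from the minimum at the reactant end of the path.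

Start with the barriers: on the geometries optimised at B3LYP-D3(BJ)/def2-SVP, the saddle point's and those of the minima on both sides, the barrier in electronic energy above the minimum at the reactant end of the path in the gas phase comes to 58.5 kcal/mol at B3LYP-D3(BJ)/def2-SVP, 61.3 kcal/mol at M06-2X/def2-TZVP and 59.5 kcal/mol at ωB97M-V/def2-TZVP.

Next, the energy of the step from end to end. The geometry's own level yields a reaction energy in electronic energy between the minima at the two ends of the path at B3LYP-D3(BJ)/def2-SVP in the gas phase that comes to -31.4 kcal/mol. The second level in our order has a reaction energy in electronic energy between the minima at the two ends of the path at M06-2X/def2-TZVP//B3LYP-D3(BJ)/def2-SVP in the gas phase that comes to -30.6 kcal/mol. With the third you get a reaction energy in electronic energy between the minima at the two ends of the path at ωB97M-V/def2-TZVP//B3LYP-D3(BJ)/def2-SVP in the gas phase that comes to -30.8 kcal/mol.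

Now the shifts in the barrier, taken in the same order of levels. Set against B3LYP-D3(BJ)/def2-SVP, M06-2X/def2-TZVP//B3LYP-D3(BJ)/def2-SVP raises the barrier, counted from the minimum at the reactant end of the path, by 2.8 kcal/mol, both in electronic energy in the gas phase. Set against B3LYP-D3(BJ)/def2-SVP, ωB97M-V/def2-TZVP//B3LYP-D3(BJ)/def2-SVP moves the barrier, counted from the minimum at the reactant end of the path, by 1.0 kcal/mol, which counts as about the same, both in electronic energy in the gas phase.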